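`C[N+:6](=[CH2:1])[N-:4]C(=O)C(F)(F)F.FC(F)(F)[C:8]#[CH:9]>>C[N:6]1[CH2:1][CH:9]=[C:8](C(F)(F)F)[N:4]1C(=O)C(F)(F)F`

`C[N+:6](=[CH2:1])[N-:4]C(=O)C(F)(F)F.c1csc([C:8]#[CH:9])c1>>C[N:6]1[CH2:1][CH:9]=[C:8](c2cccs2)[N:4]1C(=O)C(F)(F)F`

The pair shown is made of two reactions of a single class: each time, from left to right as drawn, a 1,3-dipolar cycloaddition of an azomethine imine to an alkyne.

One group is all that separates the two drawings: the trifluoromethyl member carries a trifluoromethyl group on C8 of its alkyne, and the 2-thienyl member carries a 2-thienyl ring there, attached through the ring carbon next to sulfur. On the left-hand side of each reaction stand two molecules. One is the same azomethine imine in both: a methylene carbon, C1, double-bonded to N6, which bears a methyl group and the formal positive charge; N6 is bonded to N4, which bears the formal negative charge and a trifluoroacetyl group. The other is a terminal alkyne, with its hydrogen on C9. On the right-hand side stands one neutral molecule with a five-membered ring, running N6, C1, C9, C8, N4 and back to N6. Two bonds are new there, C1-C9 and N4-C8. C1-N6 drops to a single bond, and C9-C8 drops from a triple to a double bond. No bond between two atoms is gone altogether. The changed group stands directly on C8, one of the atoms whose bonds change: on the left-hand side that atom is an alkyne carbon, on the right-hand side a ring carbon bonded to N4 and C9.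

Structures are not part of the comparison: reactants and products are the gas-phase ones in both media; lower means more negative or less positive, and a lower member is named only where the two differ by more than 1.0 kcal/mol; what is compared throughout is the electronic reaction energy at B3LYP-D3(BJ)/def2-SVP; one definition serves both members: right-hand side less left-hand side, taken between the separate, relaxed molecules of the two sides.

In the gas phase the reaction energy of the trifluoromethyl member is -62.8 kcal/mol and that of the 2-thienyl member -59.2 kcal/mol; the difference comes to 3.6 kcal/mol, and the lower value belongs to the trifluoromethyl member.

The trifluoromethyl member's reaction energy in a conductor-like polarizable continuum model of acetonitrile amounts to -58.0 kcal/mol, the 2-thienyl member's to -53.1 kcal/mol: a difference of 4.9 kcal/mol, and the trifluoromethyl member lies lower.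

The 2-thienyl member's reaction energy less the trifluoromethyl member's equals the energy of an exchange on paper, in which the 2-thienyl member's reaction runs forwards and the trifluoromethyl member's backwards.

On going from the gas phase to the conductor-like model of acetonitrile the reaction energy of the trifluoromethyl member shifts by +4.8 kcal/mol, the one of the 2-thienyl member by +6.1 kcal/mol; the difference between the two changes by 1.3 kcal/mol, from +3.6 kcal/mol to +4.9 kcal/mol.

For 263 counted pairs from 257 reactions of the class, a pair's difference changes by a median of 0.6 kcal/mol, against 5.7 kcal/mol for a reaction energy alone, both as sizes; in eight pairs out of ten the change is 1.3 kcal/mol or less; for the 197 pairs that can be ranked in the gas phase, the ranking in the conductor-like model of acetonitrile is the same in 179, reversed in none and too close to call in 18; this pair is one of the pairs counted for the class.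

On a further pair from this class, the difference in the gas phase is kept as the estimate in the conductor-like model of acetonitrile, with 1.3 kcal/mol either way covering eight cases out of ten; of the 197 ranked pairs the ranking survives in 179; for a single reaction energy the median shift is 5.7 kcal/mol: at least twice a difference's 0.6 kcal/mol; what is measured is the change of medium, not the error of the continuum model.

Carried over unchanged, this pair's difference would be off by 1.3 kcal/mol, within the 1.3 kcal/mol allowed; the trifluoromethyl member stays the lower member, in the gas phase and in the conductor-like model of acetonitrile.

How often such an estimate holds was counted on some computed cases of the class; for further cases it may hold less often.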